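Which bonds change when these two molecules join, and what sits at the atoms that react?

Start with the groups at those atoms, as the drawing has them: `o1[cH:9][cH:1][cH:6][cH:7]1.c1ccc([C:2](c2ccccc2)=[S:4])cc1>>c1ccc([C:2]2(c3ccccc3)[C@@H:9]3O[C@@H:7]([CH:6]=[CH:1]3)[S:4]2)cc1`. Two phenyl rings sit on C2, the carbon of the thiocarbonyl group, and S4 is bonded to C2 alone. C9 and C7 stand on either side of the ring oxygen of the other molecule, and each carries one hydrogen. C1 and C6 lie between them, each with one hydrogen as well.

As drawn, from left to right, this step is a hetero-Diels-Alder reaction of a diene with a thiocarbonyl compound.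

The diene `[cH:6]1[cH:1][cH:9]o[cH:7]1` is furan, a five-membered ring of four carbons and one oxygen, drawn with C9-C1 and C6-C7 as its double bonds. The thiocarbonyl compound `S=C(c1ccccc1)c1ccccc1` is thiobenzophenone. On the right stands one molecule, `C1=C[C@H]2O[C@@H]1SC2(c1ccccc1)c1ccccc1`, with two rings fused around a bridge.

Two bonds form: C9-C2 links a ring carbon of the diene to the carbon that bears the phenyl rings, and C7-S4 links the other ring carbon to sulfur. C2-S4 drops to a single bond. C9-C1 drops to a single bond, and so does C6-C7, while C1-C6 rises to a double bond. A new six-membered ring closes, made up of C2, S4 and the four carbons of the diene, and the oxygen bridges C9 and C7 across it.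

In the product, C9 carries the oxygen, C1, C2 and one hydrogen. C7 carries the oxygen, C6, S4 and one hydrogen. C2 carries its two phenyl rings, C9 and S4. The product is drawn with a defined configuration at C9 and C7.

The comparison is of electronic energies in the gas phase; the two levels differ in how the energy is computed, not in the structures: the geometries are those of B3LYP-D3(BJ)/def2-SVP; by reaction energy is meant the difference between the separate, relaxed molecules of the two sides. For this step the calculation gives a reaction energy of -1.7 kcal/mol at B3LYP-D3(BJ)/def2-SVP and of 2.6 kcal/mol at B3LYP-D3(BJ)/def2-TZVP, a shift of +4.3 kcal/mol; the reaction energy's sign turns between the two levels. Among the 160 steps counted for this class, the median shift is +5.4 kcal/mol and eight of ten fall between +4.4 kcal/mol and +6.3 kcal/mol; this step, one of those counted, lies under that span. For a further step in this class, add 5.4 kcal/mol to the value at B3LYP-D3(BJ)/def2-SVP, and the result estimates that step's reaction energy at B3LYP-D3(BJ)/def2-TZVP; 1.0 kcal/mol is the margin, as far as that span reaches from the median; such a margin covers the move from one level to the other and says nothing of the error left at the second. This step by the rule: -1.7 kcal/mol plus 5.4 kcal/mol comes to 3.7 kcal/mol, where B3LYP-D3(BJ)/def2-TZVP gives 2.6 kcal/mol; the difference, 1.1 kcal/mol, is outside the margin; taken over unchanged, the value at B3LYP-D3(BJ)/def2-SVP would lie 4.3 kcal/mol from the one at B3LYP-D3(BJ)/def2-TZVP. With the geometries unchanged, a better level, ωB97M-V/def2-TZVP, gives this step a reaction energy of -7.0 kcal/mol. In electronic energy the step is therefore downhill, not uphill.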